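`COC(=O)C[N:9]=[N+:4]=[N-:3].C/[CH:1]=[CH:6]/C=O>>COC(=O)C[N:9]1[N:4]=[N:3][C@H:6](C=O)[C@H:1]1C`

`COC(=O)C[N:9]=[N+:4]=[N-:3].C/[CH:1]=[CH:6]/C>>COC(=O)C[N:9]1[N:4]=[N:3][C@H:6](C)[C@H:1]1C`

One class holds both reactions shown: taken from left to right as drawn, either one is a 1,3-dipolar cycloaddition of an azide to an alkene.

Both the formyl member and the methyl member start from the same azide, a chain of three nitrogen atoms, N9, N4 and N3, with N9 bound to a methylene group that carries a methyl ester. In both, the partner is an alkene with a double bond between C1 and C6, and C1 bears a methyl group. The left-hand side of each reaction holds these two separate molecules; the right-hand side holds one molecule with a five-membered ring of N9, N4, N3, C6 and C1. The right-hand side has two bonds that the left-hand side lacks: N9-C1 forms and N3-C6 forms. N9-N4 drops to a single bond, and C1-C6 drops to a single bond. The positive formal charge on N4 and the negative formal charge on N3 are gone on the right-hand side. The one group that is changed stands on C6: a formyl group in the formyl member, a methyl group in the methyl member. On both sides of each reaction, this group sits directly on C6, an atom whose bonds change.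

Structures are not part of the comparison: reactants and products are the gas-phase ones in both media; one definition serves both members: right-hand side less left-hand side, taken between the separate, relaxed molecules of the two sides; which member has the lower, that is the more negative, reaction energy is said only for differences above 1.0 kcal/mol; only the medium changes; the reaction energies stay electronic and at B3LYP-D3(BJ)/def2-SVP. In the gas phase, -26.2 kcal/mol is computed as the reaction energy of the formyl member, -31.4 kcal/mol as that of the methyl member: a difference of 5.2 kcal/mol, and the methyl member lies lower. In a conductor-like polarizable continuum model of acetonitrile the formyl member shows a reaction energy of -25.1 kcal/mol, the methyl member one of -32.9 kcal/mol; the methyl member's reaction energy is the lower of the two, by 7.8 kcal/mol. Subtracting the formyl member's reaction energy from the methyl member's gives the energy of a formal exchange: the methyl member's reaction forwards, the formyl member's backwards. The shifts from the gas phase to the conductor-like model of acetonitrile are +1.1 kcal/mol (the formyl member) and -1.5 kcal/mol (the methyl member); the difference was -5.2 kcal/mol and becomes -7.8 kcal/mol: a change of 2.6 kcal/mol. In this class, where 837 pairs of 758 reactions are counted, 0.5 kcal/mol is the median size of a difference's change, 1.0 kcal/mol that of a reaction energy's shift; in eight pairs out of ten the change is 1.3 kcal/mol or less; a lower member can be named in the gas phase in 574 pairs: in the conductor-like model of acetonitrile the same member is lower in 505, the other in 8, and the call is too close in 61; the pairs counted for the class include this pair. For one more pair from the class, estimate the difference in the conductor-like model of acetonitrile by the one in the gas phase; eight times out of ten the two lie within 1.3 kcal/mol; in 505 of the 574 ranked pairs the lower member stays the same; single reaction energies are shifted at least twice as much, 1.0 kcal/mol against 0.5 kcal/mol in the median; what is measured is the change of medium, not the error of the continuum model. This pair's own difference changes by 2.6 kcal/mol between the two settings, outside the rule's 1.3 kcal/mol; the ranking is the same both times: the methyl member lies lower in the gas phase and in the conductor-like model of acetonitrile.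

How often such an estimate holds was counted on some computed cases of the class; for further cases it may hold less often.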